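How high is the barrier of this step, and what does its transition state look like: `CC1([N:6](C)CCC[CH2:9][Br:5])CN(c2c(F)cc3c(=O)c(C(=O)O)cn(C4CC4)c3c2F)C1>>CC1([N+:6]2(C)CCC[CH2:9]2)CN(c2c(F)cc3c(=O)c(C(=O)O)cn(C4CC4)c3c2F)C1.[Br-:5]`?

The forecaster's first thought was that N6 would attack C9 from the back side and expel bromide.

The step is a ring closure in which an amine displaces bromide from its own chain.

Let us read the drawing before going on. In the reactant N6 bears a methyl group, a ring carbon and a chain of four carbons that ends with C9 and Br5. N6-C9 forms and C9-Br5 breaks. The product holds a new five-membered ring with a positive nitrogen, next to a bromide ion.

Now back to the reasoning, one consideration at a time. The forecaster reasoned that charge would have to separate in going from a neutral molecule to an ion pair. It thought that only the mutual attraction of the charges would help, and that this should push the transition state late. It reasoned that bromide should leave well and that a tertiary amine should attack well. It expected some cost from the tether bending the angle at C9. It also expected a cost from the two groups on N6 as the fourth substituent arrived. The forecaster concluded that these savings and costs would balance in a single guess for the barrier. The forecaster reasoned that lateness would stretch C9-Br5 greatly. It thought that the tether and the need for charge transfer would draw N6 in close to C9.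

Let us turn to the calculation, and take the energies before the geometry.

OrbMol v2 (a neural network potential) yielded energies and structures.

The scale is gas-phase electronic energy, from the starting minimum, save where noted.

The step comes with a reaction energy of 8.3 kcal/mol between the path's two minima, the products lying together as an ion pair. Your first question has its answer in a 25.3 kcal/mol barrier. The blind guess of 25.0 kcal/mol for the barrier ended up 0.3 kcal/mol too low. The path started from a single initial conformer.

Now the geometry, bond by bond. For the forming bond the computation gives an N6-C9 length of 1.54 Å at the product end and N6-C9 at 2.01 Å at the transition state. The forecast of 2.05 Å for N6-C9 came out 0.04 Å too long.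

Lengths can be paired with a second measure. GFN2-xTB gave the bond orders, of Wiberg's kind. The computed saddle point has a bond order of 0.36 for N6-C9 at the saddle and a bond order of 0.51 for C9-Br5.

That leaves the bond to bromine. Here the computed structures have C9-Br5 of length 1.95 Å in the path's first minimum and C9-Br5 at 2.55 Å in the transition structure. The guess of 2.55 Å for C9-Br5 turned out right to the printed digit. The potential approximates ωB97M-V in def2-TZVPD. The reaction energy is uphill only because nothing solvates the ions in the gas phase: in a polar solvent such a ring closure runs downhill, to the ammonium salt.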